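`CCC(=O)C(C)(C)[c:9]1[n:2][s:4][c:8](=O)[o:6]1>>CCC(=O)C(C)(C)[C:9]#[N+:2][S-:4].O=[C:8]=[O:6]`

`CC(C)(C(F)(F)F)[c:9]1[n:2][s:4][c:8](=O)[o:6]1>>CC(C)(C(F)(F)F)[C:9]#[N+:2][S-:4].O=[C:8]=[O:6]`

As drawn, from left to right, either reaction is a loss of carbon dioxide from a 1,3,4-oxathiazol-2-one to a nitrile sulfide.

The propanoyl member and the trifluoromethyl member share the same heterocycle and the same bond changes. Each reactant holds a five-membered ring of one nitrogen, one sulfur, one oxygen and two carbons. Round the ring, C9 is bonded to N2, N2 to S4, S4 to C8, C8 to O6, and O6 back to C9; C8 also carries a carbonyl oxygen outside the ring. Two ring bonds break, C9-O6 and S4-C8, and no new bond forms between atoms that were apart. C8-O6 rises to a double bond, and C9-N2, drawn double in the ring, is drawn triple in the product. The ring opens into two molecules: C8 departs with O6 and the carbonyl oxygen as carbon dioxide, and C9, N2 and S4 remain as the chain of the nitrile sulfide, with a formal positive charge on N2 and a formal negative charge on S4. Outside the ring, C9 bears one substituent, a carbon that also carries two methyl groups. This carbon stands next to C9, and none of its own bonds breaks. The one change sits on it: its remaining substituent is a propanoyl group in the propanoyl member and a trifluoromethyl group in the trifluoromethyl member.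

At 1.0 kcal/mol or less a gap counts as too close to call; each structure is the one optimised at B3LYP-D3(BJ)/def2-SVP, whatever the level of its energy; the two barriers have one kind of zero: the reactant at its lowest located minimum; every barrier below is an electronic energy in the gas phase.

At B3LYP/def2-SVP the barrier is 32.2 kcal/mol for the propanoyl member and 34.9 kcal/mol for the trifluoromethyl member: the propanoyl member has the lower one, by 2.7 kcal/mol.

The propanoyl member comes to a barrier of 31.9 kcal/mol at B3LYP-D3(BJ)/def2-SVP, the trifluoromethyl member to one of 34.7 kcal/mol, a gap of 2.8 kcal/mol with the propanoyl member as the lower.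

Set against B3LYP/def2-SVP, B3LYP-D3(BJ)/def2-SVP moves the propanoyl member's barrier by -0.3 kcal/mol and the trifluoromethyl member's by -0.2 kcal/mol: the gap (the trifluoromethyl member's barrier less the propanoyl member's) goes from +2.7 kcal/mol to +2.8 kcal/mol and so moves by 0.1 kcal/mol.

Among 189 counted pairs that 157 reactions of the class form, by size, the median move is 0.2 kcal/mol for a barrier and 0.1 kcal/mol for a gap, and eight gaps of ten move by 0.3 kcal/mol or less; 73 of the pairs have a gap that is called at B3LYP/def2-SVP: at B3LYP-D3(BJ)/def2-SVP the order is kept in 62 of these, turned round in none and too close to call in 11; the count holds this pair too.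

When a further pair of the class is taken up, the gap at B3LYP/def2-SVP carries over to B3LYP-D3(BJ)/def2-SVP as it is, within 0.3 kcal/mol in eight cases of ten; against a gap's 0.1 kcal/mol, a barrier's own median move is 0.2 kcal/mol: twice as much or more; these numbers leave aside how near either level comes to the truth.

The gap of this pair moves by 0.1 kcal/mol, which lies within the 0.3 kcal/mol of eight in ten; the order of the two holds, with the propanoyl member the lower at B3LYP/def2-SVP as at B3LYP-D3(BJ)/def2-SVP.

How often such an estimate holds was counted on some computed cases of the class; for further cases it may hold less often.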